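Look at the ring as it is drawn before you think about any energy. The reactant `O=c1cc[nH][cH:3][n:4]1` is a ring of six atoms with a carbonyl group on it. C3 sits between two ring nitrogens. One of them already bears a hydrogen; the other, N4, bears none and is joined on its far side to the carbonyl carbon. C3 itself carries H3. In the product `O=c1cc[nH+][c-:3][nH:4]1` that hydrogen stands on N4, C3 is drawn with a negative formal charge, and the nitrogen on its other side is drawn with a positive one. So C3-H3 breaks and N4-H3 forms, and the hydrogen moves between two atoms that are direct neighbours. What does that mean for the shape of the transition state? The reacting atoms, C3, H3 and N4, form a ring of three atoms.

What would you say with the structures alone in front of you? The forecaster reasoned that a hydrogen bridging two adjacent atoms should overlap poorly with both partners at once. It reasoned that the bond from C3 to its hydrogen would be strong and costly to give up, so a high barrier was expected. The forecaster judged the product to be a high-energy species, and it inferred that the transition state would therefore be late. The forecaster argued that the hydrogen should have to leave the carbon before it could settle on the nitrogen, so it expected C3-H3 to change before N4-H3. It pictured one transition state, and no intermediate was expected, so the path should run in one stage.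

Now walk along the computed path. Two conventions come in at this point. For the energies, the level is B3LYP-D3(BJ)/def2-SVP in the gas phase and the energies are given in electronic energy, unless something else is named; a barrier is counted from the minimum at the reactant end of the path. For the bonds, bond orders are Wiberg bond orders in the IAO basis.

Where does the hydrogen stand on the way up, and what has the molecule paid there? In the calculation, at 28% of the stretch of the path in which the bonds change the electronic energy at B3LYP-D3(BJ)/def2-SVP in the gas phase is 70.5 kcal/mol above the minimum at the reactant end of the path, with N4-H3 at 1.36 Å (bond order 0.22), C3-H3 at 1.22 Å (0.66). Keep both distances to H3 in view, and ask for the top of the path. The top of the path amounts to a barrier of 74.4 kcal/mol in electronic energy above the minimum at the reactant end of the path at B3LYP-D3(BJ)/def2-SVP in the gas phase. A second functional on the same geometries returns a barrier of 74.0 kcal/mol in electronic energy above the minimum at the reactant end of the path at ωB97M-V/def2-TZVP//B3LYP-D3(BJ)/def2-SVP in the gas phase. On the height, then: the blind forecast of 70.0 kcal/mol for the barrier in electronic energy above the minimum at the reactant end of the path at B3LYP-D3(BJ)/def2-SVP in the gas phase lies 4.4 kcal/mol under the calculated value.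

Where on the path does that top lie? The blind forecast that the transition state would be late does not hold: judged by how far the bond changes have come, the transition state is central.

Next, go to the far side and look at the same two bonds again. Toward the product end, at 88% of the stretch of the path in which the bonds change the electronic energy at B3LYP-D3(BJ)/def2-SVP in the gas phase is 52.3 kcal/mol above the minimum at the reactant end of the path, with N4-H3 at 1.06 Å (bond order 0.78), C3-H3 at 1.55 Å (0.07).

Does the path show any pause on the way? The blind forecast that the path would run in one stage holds: along the path the bonds change in one stage.

That leaves the sequence of the two bonds to H3. The forecast that C3-H3 would change before N4-H3 along the path stays open: the calculation does not settle it.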